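`[CH2:9]=[N+:2]=[N-:3].CO[C:8]#[C:7]C>>CO[C:8]1=[C:7](C)[N:3]=[N:2][CH2:9]1`

`[CH2:9]=[N+:2]=[N-:3].CC[C:8]#[C:7]C>>CC[C:8]1=[C:7](C)[N:3]=[N:2][CH2:9]1`

Taken from left to right as drawn, each of the two reactions is a 1,3-dipolar cycloaddition of a diazo compound to an alkyne.

Both reactions start from the same diazo compound, `[CH2:9]=[N+:2]=[N-:3]`, and an alkyne with a methyl group on C7, and both end in one five-membered ring built from C7, C8, C9, N2 and N3. The methoxy member takes `C[C:7]#[C:8]OC` to `CO[C:8]1=[C:7](C)[N:3]=[N:2][CH2:9]1`; the ethyl member takes `C[C:7]#[C:8]CC` to `CC[C:8]1=[C:7](C)[N:3]=[N:2][CH2:9]1`. The right-hand side has two bonds that the left-hand side lacks: C9-C8 and N3-C7. C9-N2, double on the left, is single on the right; C8-C7, triple on the left, is double on the right. The formal charges on N2 and N3 are gone. The one group that is changed stands on C8: a methoxy group in the methoxy member, an ethyl group in the ethyl member. It sits directly on an atom whose bonds change, on each side: on the alkyne carbon at the left, on the ring carbon bonded to C9 at the right.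

The reaction energies compared are electronic ones, for the gas phase; both reaction energies are defined alike: the difference between the separate, relaxed molecules of the two sides, with the left-hand side subtracted; reaction energies are ranked with their signs, the more negative being the lower, and not ranked at 1.0 kcal/mol or less apart; the four numbers rest on the structures optimised at B3LYP-D3(BJ)/def2-SVP.

The methoxy member has a reaction energy of -55.7 kcal/mol at B3LYP/def2-SVP, the ethyl member one of -47.0 kcal/mol, so that the methoxy member lies 8.7 kcal/mol lower.

At B3LYP-D3(BJ)/def2-SVP, -61.2 kcal/mol is computed as the reaction energy of the methoxy member, -53.1 kcal/mol as that of the ethyl member: the methoxy member is lower in reaction energy by 8.1 kcal/mol.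

The ethyl member's reaction energy less the methoxy member's equals the energy of an exchange on paper, in which the ethyl member's reaction runs forwards and the methoxy member's backwards.

The step from B3LYP/def2-SVP to B3LYP-D3(BJ)/def2-SVP changes the reaction energy of the methoxy member by -5.5 kcal/mol and that of the ethyl member by -6.1 kcal/mol: the difference goes from +8.7 kcal/mol to +8.1 kcal/mol, a change of 0.6 kcal/mol.

Within the class (566 counted pairs from 491 reactions), a reaction energy shifts by 6.8 kcal/mol in the median, a difference by 0.8 kcal/mol (sizes only); eight in ten differences change by 1.6 kcal/mol at most; ranking is possible at B3LYP/def2-SVP for 415 pairs: at B3LYP-D3(BJ)/def2-SVP the ranking comes out the same in 372, opposite in 7, too close to call in 36; this pair is one of the pairs counted for the class.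

In the case of one more pair from this class, take the difference at B3LYP-D3(BJ)/def2-SVP to be its value at B3LYP/def2-SVP: within 1.6 kcal/mol of that value eight times out of ten; of the 415 ranked pairs the ranking survives in 372; one reaction energy alone shifts by 6.8 kcal/mol in the median, at least double the 0.8 kcal/mol of a difference; whether either level is right in itself, these counts do not say.

This pair: a change of 0.6 kcal/mol in the difference, within the 1.6 kcal/mol that covers eight pairs in ten; at B3LYP/def2-SVP as at B3LYP-D3(BJ)/def2-SVP, the lower reaction energy belongs to the methoxy member.

How often such an estimate holds was counted on some computed cases of the class; for further cases it may hold less often.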